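Which bonds change when these two molecules meet in `CC[CH:1]=[N+:7]=[N-:6].CCO[C:4]#[CH:8]>>CCO[C:4]1=[CH:8][C@H:1](CC)[N:7]=[N:6]1`, and how high is the barrier?

Start with the drawing. C1 carries an ethyl group and a hydrogen, and it is bonded to N7, which in turn is bonded to the terminal N6. In the other molecule a triple bond joins C4 to C8, C4 carries an ethoxy group, and C8 carries a hydrogen. The step drawn here, read from left to right, is a 1,3-dipolar cycloaddition of a diazo compound to an alkyne. Partner A is `CC[CH:1]=[N+:7]=[N-:6]`, which bears C1, N6 and N7, and partner B is `[CH:8]#[C:4]OCC`, which bears C4 and C8.

Now count what has to change. Two bonds form, C1-C8 and N6-C4. The product ring holds five atoms: C1, N7, N6, C4 and C8. C1-N7, drawn double at the start, drops to a single bond. C8-C4, drawn triple at the start, is drawn double in the product.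

What could one foresee from these structures alone? The forecaster reasoned that C1 would be the nucleophilic end of the diazo group. It reasoned that the ethoxy group should polarise the triple bond and leave C8 as the accepting end, a mistaken premise, since this π donor makes C8 the nucleophilic end. On that premise, the forecaster expected the contact between C1 and C8 to dominate. It expected the contact between N6 and C4 to lag, and it guessed a distance for each of the two. C1-C8 should stand further along at the transition state, in the forecaster's view. The forecaster reasoned that the ethoxy group should raise the acceptor orbital of the alkyne and weaken the main interaction. It expected distortion of both partners to carry the barrier, and it guessed a value for that barrier.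

Now go to the transition state, where the reacting atoms form a ring of five atoms. The path has a single stage, and the saddle point has a single imaginary frequency of 451i cm-1. The optimised structure has C1-C8 at 2.24 Å and N6-C4 at 2.51 Å at the transition state. On the product side sit C1-C8 measuring 1.49 Å at the product end of the path and N6-C4 measuring 1.43 Å. The blind forecast of 2.20 Å for C1-C8 at the transition state came out 0.04 Å too short, which counts as a hit. The forecast of 2.60 Å for N6-C4 came out 0.09 Å too long, which counts as a hit.

The bond orders are of Wiberg's kind, in the IAO basis and the charges are IAO charges, at B3LYP-D3(BJ)/def2-SVP. With that settled, how far has each forming bond come? C1-C8 has made 28% of its change in bond order at the transition state, and N6-C4 has made 18% of its change in bond order. The blind forecast that C1-C8 would be further along than N6-C4 at the transition state has the numbers leaning in its favour: they put C1-C8 ahead, though not by enough on every measure for a firm call. For the bonds that the partners bring with them, the same point has a C1-N7 bond order of 1.33 at the transition state, a C8-C4 bond order of 2.47 and an N7-N6 bond order of 2.27. Where on the path does this put the structure? On average the two forming bonds stand at 23% of their change in bond order, and this is an early transition state.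

That leaves the energies. Here the level is ωB97M-V/def2-TZVP//B3LYP-D3(BJ)/def2-SVP in the gas phase, energies are told in electronic energy and a barrier is measured from the separated molecules, save where something else is named. The climb to the saddle point comes out as a 15.2 kcal/mol barrier at ωB97M-V/def2-TZVP//B3LYP-D3(BJ)/def2-SVP in the gas phase, in electronic energy, above the separated molecules. The blind forecast of 16.5 kcal/mol for the barrier in electronic energy above the separated molecules at ωB97M-V/def2-TZVP//B3LYP-D3(BJ)/def2-SVP in the gas phase came out 1.3 kcal/mol too high, which counts as a hit.

What does it cost to bend each partner into shape? The 13.1 kcal/mol of electronic energy to distort partner A, the 11.1 kcal/mol of electronic energy to distort partner B and the electronic interaction energy of -13.0 kcal/mol between them add up to the barrier of 11.2 kcal/mol in electronic energy above the separated molecules at B3LYP-D3(BJ)/def2-SVP in the gas phase.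

And where does the step end? The calculation closes it with a -67.9 kcal/mol reaction energy at ωB97M-V/def2-TZVP//B3LYP-D3(BJ)/def2-SVP in the gas phase, in electronic energy, between the separate, relaxed molecules of the two sides.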